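Which groups sit on the reacting atoms of `Br[C:2]#[N+:5][O-:8].O=C/[CH:6]=[CH:9]/c1ccco1>>O=C[C@@H:6]1[C:2](Br)=[N:5][O:8][C@H:9]1c1ccco1`? In the left-hand partner, `[O-:8][N+:5]#[C:2]Br`, C2 carries the bromine and a triple bond to N5. N5 bears a formal positive charge, and O8, attached to N5, bears a formal negative charge. In `O=C/[CH:6]=[CH:9]/c1ccco1`, C6 and C9 share a double bond and each holds one hydrogen. C6 carries the formyl group, and C9 carries the furan ring, joined through the ring carbon next to the furan oxygen.

Which atoms meet? As drawn, C2 bonds to C6 and O8 bonds to C9. The carbon bearing the bromine joins the carbon bearing the formyl group, and the oxygen joins the carbon bearing the furan ring.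

What happens to the bonds at these atoms? Two bonds form in the same step, C2-C6 and O8-C9. C6-C9 drops to a single bond, and C2-N5, triple on the left, is double on the right. The bromine, the formyl group and the furan ring are drawn unchanged, each on the atom that held it in the reactants.

What comes out? The product `O=C[C@@H:6]1[C:2](Br)=[N:5][O:8][C@H:9]1c1ccco1` holds a ring of five atoms, running from C2 to N5, O8, C9, C6 and back to C2. The formal charges on N5 and O8 are gone as drawn, and C6 and C9 are stereocentres.

What stands between the two ends of the step? At the transition state the reacting atoms form a ring of five atoms, and the formyl group is s-trans to the reacting C6-C9 double bond.

How high is the barrier of this ring closure?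

No structure was relaxed in a solvent: each number there rests on single points at the gas-phase geometries and is set against the gas phase; energies are electronic, at B3LYP-D3(BJ)/def2-SVP, the barrier counted from the complex of the two partners; 0.5 kcal/mol or less counts as about the same. In the calculation this ring closure has a barrier of 10.8 kcal/mol in the gas phase.

The conductor-like model raises the barrier by 0.3 kcal/mol in acetonitrile and raises it by 0.2 kcal/mol in toluene: both count as about the same as in the gas phase. SMD lowers the barrier by 0.2 kcal/mol in acetonitrile and raises it by 0.4 kcal/mol in toluene: both count as about the same as in the gas phase. Which of the two continuum models is used, the conductor-like one or SMD, moves the barrier by no more than 0.5 kcal/mol for either solvent.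

By charge is meant the IAO charge. The labelled atoms are C2, N5 and O8 of the bromine-bearing partner and C6 and C9 at the double bond of the other partner, and the bonds that change at them are C2-C6, O8-C9, C2-N5, C6-C9 and O8-N5, the last of which is drawn single on both sides but changes in its computed bond order. The labelled atoms bear 0.23 e less charge, whatever its sign, at the transition state than at the reactant end of the path. Take 100 steps computed alike whose labelled atoms bear over 0.10 e less charge, signs aside, at the transition state: acetonitrile in the conductor-like model lowers the barrier in 30 of them, leaves it about the same in 35 and raises it in 35; this step is among the 35 with about the same barrier; in SMD acetonitrile leaves this step's barrier about the same.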